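`C[Si](C)(C)[N:5]=[N+:7]=[N-:4].c1cc([C:1]#[CH:2])ccn1`

A trimethylsilyl group sits on N5 of the azide, a pyridine ring sits on C1 of the alkyne, and C2 carries one hydrogen: `C[Si](C)(C)[N:5]=[N+:7]=[N-:4].c1cc([C:1]#[CH:2])ccn1>>C[Si](C)(C)[n:5]1[n:7][n:4][cH:2][c:1]1-c1ccncc1`. The new bonds N5-C1 and N4-C2 form, so N5, N7, N4, C2 and C1 close a ring of five atoms, with the silyl group and the pyridine ring on neighbouring ring atoms.

The step drawn here, read from left to right, is a 1,3-dipolar cycloaddition of an azide to an alkyne.

How high should the climb be, and how far down should the step lead? The forecaster reasoned that the azide must bend and the alkyne must distort before the two new bonds can form. It thought that the silyl group should raise the azide's frontier orbitals and that the pyridine ring should lower the alkyne's accepting orbital. It reasoned that the silyl group beside the pyridine ring should cancel that gain. The forecaster also reasoned that making the new ring with its two new bonds should release energy. It expected conjugation with the pyridine ring to add to that.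

So what stands between the molecules and the saddle point? Here what follows is electronic energy at ωB97M-V/def2-TZVP on geometries from B3LYP-D3(BJ)/def2-SVP in the gas phase wherever nothing else is named, with each barrier counted from the separated molecules. The calculation gives a 20.2 kcal/mol barrier in electronic energy above the separated molecules at ωB97M-V/def2-TZVP//B3LYP-D3(BJ)/def2-SVP in the gas phase. The blind forecast of 24.0 kcal/mol for the barrier in electronic energy above the separated molecules at ωB97M-V/def2-TZVP//B3LYP-D3(BJ)/def2-SVP in the gas phase was 3.8 kcal/mol too high.

What becomes of this number in other kinds of energy? First on the ladder stands a 20.8 kcal/mol barrier in electronic energy with zero-point energy above the separated molecules at ωB97M-V/def2-TZVP//B3LYP-D3(BJ)/def2-SVP in the gas phase. Then comes a 20.5 kcal/mol barrier in enthalpy above the separated molecules at ωB97M-V/def2-TZVP//B3LYP-D3(BJ)/def2-SVP in the gas phase. The step after that gives a 33.2 kcal/mol barrier in free energy (harmonic, 1 atm) above the separated molecules at ωB97M-V/def2-TZVP//B3LYP-D3(BJ)/def2-SVP in the gas phase.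

The treatment of low modes after Grimme gives each vibration an entropy between that of a harmonic oscillator and that of a free rotor, the closer to the rotor the softer the vibration, while zero-point energy and enthalpy stay harmonic. That treatment yields a 34.4 kcal/mol barrier in free energy (low modes after Grimme, 1 atm) above the separated molecules at ωB97M-V/def2-TZVP//B3LYP-D3(BJ)/def2-SVP in the gas phase. A change of standard state gives a 31.3 kcal/mol barrier in free energy (harmonic, 1 M) above the separated molecules at ωB97M-V/def2-TZVP//B3LYP-D3(BJ)/def2-SVP in the gas phase. With both changes in place, the calculation arrives at a 32.5 kcal/mol barrier in free energy (low modes after Grimme, 1 M) above the separated molecules at ωB97M-V/def2-TZVP//B3LYP-D3(BJ)/def2-SVP in the gas phase.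

What do other levels make of the same geometries? The barrier in electronic energy above the separated molecules in the gas phase, always with the saddle point and the minima on both sides as optimised at B3LYP-D3(BJ)/def2-SVP, comes to 14.2 kcal/mol at B3LYP-D3(BJ)/def2-SVP, 23.1 kcal/mol at M06-2X/def2-TZVP, 18.1 kcal/mol at ωB97X-D/def2-SVP, 22.1 kcal/mol at ωB97X-D/def2-TZVP and 20.2 kcal/mol at ωB97M-V/def2-TZVP. Set against the geometry's own level, in electronic energy in the gas phase, the change from B3LYP-D3(BJ)/def2-SVP to M06-2X/def2-TZVP//B3LYP-D3(BJ)/def2-SVP raises the barrier, counted from the separated molecules, by 8.9 kcal/mol. Likewise, in electronic energy in the gas phase, the change from B3LYP-D3(BJ)/def2-SVP to ωB97X-D/def2-SVP//B3LYP-D3(BJ)/def2-SVP raises the barrier, counted from the separated molecules, by 3.9 kcal/mol. Again, in electronic energy in the gas phase, the change from B3LYP-D3(BJ)/def2-SVP to ωB97X-D/def2-TZVP//B3LYP-D3(BJ)/def2-SVP raises the barrier, counted from the separated molecules, by 7.9 kcal/mol.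

The continuum media come last. Going from the gas phase to a conductor-like polarizable continuum model of toluene at B3LYP-D3(BJ)/def2-SVP, in electronic energy, raises the barrier, counted from the separated molecules, by 1.1 kcal/mol, while going from the gas phase to the SMD (solvation model based on density) continuum model of toluene at B3LYP-D3(BJ)/def2-SVP, in electronic energy, moves the barrier, counted from the separated molecules, by 0.3 kcal/mol, which counts as about the same. Next, going from the gas phase to a conductor-like polarizable continuum model of acetonitrile at B3LYP-D3(BJ)/def2-SVP, in electronic energy, raises the barrier, counted from the separated molecules, by 1.9 kcal/mol, while going from the gas phase to the SMD (solvation model based on density) continuum model of acetonitrile at B3LYP-D3(BJ)/def2-SVP, in electronic energy, moves the barrier, counted from the separated molecules, by 0.8 kcal/mol, which counts as about the same.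

Where does the step lead? The path ends with a reaction energy in electronic energy between the minima at the two ends of the path at ωB97M-V/def2-TZVP//B3LYP-D3(BJ)/def2-SVP in the gas phase that comes to -60.0 kcal/mol. The same minima show a reaction energy in electronic energy between the minima at the two ends of the path at B3LYP-D3(BJ)/def2-SVP in the gas phase that comes to -57.9 kcal/mol. The two sides have a reaction energy in electronic energy between the separate, relaxed molecules of the two sides at ωB97M-V/def2-TZVP//B3LYP-D3(BJ)/def2-SVP in the gas phase that comes to -66.0 kcal/mol. The blind forecast of -55.0 kcal/mol for the reaction energy in electronic energy between the separate, relaxed molecules of the two sides at ωB97M-V/def2-TZVP//B3LYP-D3(BJ)/def2-SVP in the gas phase was 11.0 kcal/mol too high.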